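Start with what sits on the reacting atoms: in `C1=NC[C@@H:4]([OH:9])[CH2:6]O1>>C(=N/C[CH:4]=[O:9])/O[CH3:6]`, C4 carries a hydroxy group, O9-H9, and its neighbour C6 is a methylene group tied to the ring oxygen. What is called its class here: steps of two public data sets, computed anew, whose bonds form, break and change in order between the same elements and in the same pattern as this one's.

What is the reactant, then? You have a six-membered ring with one oxygen and one nitrogen in it. Those two atoms flank a single ring carbon, which bears one hydrogen and has a double bond to the nitrogen and a single bond to the oxygen. On its other side the nitrogen is bonded to a methylene group, and that methylene is bonded to C4. Follow the ring on from there and you pass through C4 and C6 to reach the ring oxygen again. C4 bears one hydrogen besides its hydroxy group, and C6 bears two hydrogens. The reactant is a secondary alcohol.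

Which bonds change when you lay the two sides next to each other? Two bonds break: O9-H9 and C4-C6. One bond forms: C6-H9. In the same step, O9-C4 rises to a double bond. At the saddle point the reacting atoms C4, O9, H9 and C6 form a ring of four atoms.

And what is new in the product? The six-membered ring is open. C6 now bears three hydrogens, which gives a methoxy group on the former ring oxygen. C4 is now an aldehyde carbon, with its double bond to O9 and its one hydrogen, and it stays tied to the methylene on nitrogen.

Gas phase, electronic energies, barriers from the minimum at the reactant end of the path; the geometries come from B3LYP-D3(BJ)/def2-SVP. 95.0 kcal/mol at M06-2X/def2-TZVP, 94.8 kcal/mol at ωB97M-V/def2-TZVP: this step's barrier moves by -0.2 kcal/mol between the two. Its class, 194 steps computed alike, has a median of -0.3 kcal/mol for that change, with eight of ten from -1.2 kcal/mol to 0.0 kcal/mol: this step lies inside that span. The class's median move, -0.3 kcal/mol, is small: what counts on a next step of this class computed alike is the allowance: the barrier at M06-2X/def2-TZVP with the median added came within 0.9 kcal/mol of the barrier at ωB97M-V/def2-TZVP in eight of ten or more of these steps. For this step the sum is 94.7 kcal/mol and the barrier at ωB97M-V/def2-TZVP 94.8 kcal/mol: 0.1 kcal/mol apart, within the allowance; taken as it is, the barrier at M06-2X/def2-TZVP misses that at ωB97M-V/def2-TZVP by 0.2 kcal/mol; this step is one of the 194 steps counted.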